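`[CoH:6]<-1(<-[CH:4](CNc2nc(N)c(s2)C(c2ccc(cc2)F)=O)=[CH2:3]1)(<-[C-]#[O+])(<-[P:2](c1ccccc1)(C)C)<-[C-:5]#[O+]`

Dear colleague, the aminothiazole ring with its fluorobenzoyl group sits unchanged on both sides of this step, at the end of the side chain on C4. Here is the step: `[CoH:6]<-1(<-[CH:4](CNc2nc(N)c(s2)C(c2ccc(cc2)F)=O)=[CH2:3]1)(<-[C-]#[O+])(<-[P:2](c1ccccc1)(C)C)<-[C-:5]#[O+]>>[Co:6](<-[C-]#[O+])(<-[C-:5]#[O+])([CH2:3][CH2:4]CNc1sc(C(c2ccc(F)cc2)=O)c(n1)N)<-[P:2](C)(C)c1ccccc1`

The change drawn is an insertion of an alkene into a cobalt-hydrogen bond that gives the linear alkyl. The ligands on Co6 at the start include dimethylphenylphosphine and two carbon monoxide ligands. P2 is the phosphorus of the phosphine, and C5 is the carbon of one carbonyl ligand. H6 and the alkene complete the set on the metal. C3 is the terminal methylene carbon of that alkene, and C4 carries the side chain. At the end of the step, C3 is bonded to Co6 as a methylene carbon, and C4 holds the former H6 as well as the side chain. C4-H6 forms while Co6-H6 and Co6-C4 turn into an agostic contact.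

The drawing leaves some questions open. Where does H6 finish? The drawing omits it, but at the end H6 and C4 are still held by Co6, an agostic contact. How is the alkene placed before H6 moves? At the start the alkene is already lined up with the bond from Co6 to H6. What stands opposite H6 on the metal? On Co6, P2 starts opposite H6, and at the end it still stands opposite H6.

Both energies and geometries come from the neural network potential OrbMol v2; OrbMol v2 approximates ωB97M-V/def2-TZVPD, and a small network trained at that level on similar steps corrected both geometries and energies.

Now the shape, starting with the new bond. C4-H6 runs from 1.66 Å at the transition state to 1.21 Å in the product form. Next comes the tie between the metal and the migrating hydrogen. Co6-H6 comes to 1.49 Å in the transition state, against 1.47 Å in the reactant form and 1.66 Å in the product form. The metal also keeps its hold on the carbon that receives H6. Co6-C4 passes from 2.19 Å in the reactant form to 2.13 Å in the transition state and to 2.16 Å in the product form. Now the alkene carbons. C4-C3 moves from 1.37 Å through 1.40 Å at the saddle to 1.48 Å, and at the transition state Co6-C3 is 2.07 Å, in the product form 1.96 Å. At the saddle point the angle C3-Co6-H6 comes to 90°. The other ligands take part too. Co6-P2 runs from 2.21 Å through 2.18 Å at the transition state to 2.14 Å. At the transition state Co6-C5 reads 1.79 Å; it is 1.77 Å in the reactant form and 1.82 Å in the product form.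

The measure is gas-phase electronic energy, from the starting form. The forward step has a barrier that comes to 1.4 kcal/mol.

The barrier is that of one starting conformer.

Counted from the start, the final form is 3.9 kcal/mol lower. The product form faces a return barrier of 5.3 kcal/mol. One barrier of the step, forward or back, lies near the method's error. Zero-point energy is missing from the electronic energies, and a hydrogen moves in this step. Keep these limits in view when you read the energies. The complex was computed as a singlet at all three points. One arrangement of the ligands was computed. No other reactive group of the molecule was tried. The drawing fixed which carbon ends on cobalt, and the calculation did not choose it.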